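In `CC(=O)c1ccc(-c2ccc[c:4]([N:1]=[N+:6]=[N-:8])[n:3]2)cc1>>CC(=O)c1ccc(-c2ccc[c:4]3[n:1][n:6][n:8][n:3]23)cc1` the one bond that has to be made is N3-N8, and no bond has to be broken. As drawn, from left to right, this step is an azide-tetrazole ring closure. The reactant, `CC(=O)c1ccc(-c2ccc[c:4]([N:1]=[N+:6]=[N-:8])[n:3]2)cc1`, is built on a pyridine ring whose nitrogen is N3, and both carbons flanking N3 carry a substituent. One of these carbons is C4, which bears the azide chain through N1. That chain consists of N1, the central N6 and the terminal N8. As drawn, N6 has a formal positive charge and N8 a formal negative charge. The other carbon beside N3 bears a phenyl ring, and an acetyl group stands para to the bond that links the two rings. In the reactant N3 has two neighbours, C4 and the carbon with the phenyl ring. The new bond joins N3 to the terminal azide nitrogen N8. The product, `CC(=O)c1ccc(-c2ccc[c:4]3[n:1][n:6][n:8][n:3]23)cc1`, contains a five-membered ring made of C4, N1, N6, N8 and N3, which holds one carbon and four nitrogens. This ring shares the atoms C4 and N3 with the six-membered ring. N3 now has three neighbours, and it is bonded to C4, to N8 and to the carbon with the phenyl ring. The product as drawn has no formal charges. C4-N1, a single bond in the reactant, gains double-bond character. The level is B3LYP-D3(BJ)/def2-SVP throughout, and the kind of energy is electronic; the zero of every barrier is the reactant at its lowest located minimum; the structures are the gas-phase ones throughout, and a solvent model is laid on them in single-point calculations. In the gas phase this step's barrier is 20.9 kcal/mol; in a conductor-like polarizable continuum model of acetonitrile it is 19.6 kcal/mol, and the shift is -1.3 kcal/mol. Looking at all 414 counted steps of this class, the median shift of the barrier is -1.2 kcal/mol; eight of ten lie between -1.8 kcal/mol and -0.5 kcal/mol; this step, itself counted, lies within that span. Where a further step of this class comes in, take 1.2 kcal/mol off the value in the gas phase, and the result estimates that step's barrier in the conductor-like model of acetonitrile, in most cases within 0.7 kcal/mol, the span's greatest distance from the median; such a margin leaves the continuum model's own error aside; with 0.7 kcal/mol of margin on 1.2 kcal/mol, eight cases of ten share the sign of the shift, while its size runs from -1.8 kcal/mol to -0.5 kcal/mol. This step's barrier by the rule is 20.9 kcal/mol less 1.2 kcal/mol, which is 19.7 kcal/mol; in the conductor-like model of acetonitrile the calculation finds 19.6 kcal/mol; the two lie 0.1 kcal/mol apart, inside the margin; had nothing been taken off, 1.3 kcal/mol would lie between the two.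

How often such an estimate holds was counted on some computed cases of the class; for further cases it may hold less often.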